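The reacting atoms of `[C-:9]#[O+:4].[H]/N=[C:2](\C=C)[NH:5]O>>[H]/N=[C:2](\C=C)[C:9](=[O:4])[NH:5]O` carry their groups in plain view: C2 bears a vinyl group and a double bond to an imine nitrogen with one hydrogen, and its third neighbour is N5, which bears one hydrogen and a hydroxyl group. The second molecule is carbon monoxide, with C9 and O4 joined by a triple bond, a formal negative charge on C9 and a formal positive charge on O4. What changes in this step is this: a carbon-carbon bond forms, a carbon-nitrogen bond forms, a carbon-nitrogen bond breaks and a carbon-oxygen triple bond becomes a double bond; the class of this step holds steps that start from two molecules, taken from a public data set and computed anew, that share one pattern of such changes with it. In the steps of one class the same bonds change and the same ones share an atom; the members have at most 10 non-hydrogen atoms.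

Of the four labelled atoms, C2 and N5 start as neighbours in `[H]/N=[C:2](\C=C)[NH:5]O`, joined by a single bond, and C9 and O4 start as neighbours in `[C-:9]#[O+:4]`. N5-C2 breaks in this step. C9-C2 forms and N5-C9 forms, so C9 stands between the two atoms that were bonded to each other. C9-O4 is a triple bond in the reactant and a double bond in the product. At the saddle point three of the four labelled atoms form a ring, and the remaining labelled atom lies outside it. New in the product `[H]/N=[C:2](\C=C)[C:9](=[O:4])[NH:5]O` is a carbonyl group at C9, which bears O4, C2 and N5; C2 now bears a carbon where it bore a nitrogen, N5 is now an amide nitrogen, and both formal charges are gone.

The two barriers told here count from the separated molecules; in this class two molecules meet at the saddle point; all at B3LYP-D3(BJ)/def2-SVP, geometries and harmonic frequencies too, as ideal gases at 298.15 K and 1 atm each. The Gibbs free energy of activation is the electronic barrier plus the changes in zero-point energy and thermal enthalpy, plus the entropy term, which is minus the temperature times the change in entropy. This step's barrier goes from 59.7 kcal/mol in electronic energy to 69.5 kcal/mol in free energy: by +9.8 kcal/mol. At the saddle point the two partners travel and tumble as one body; the free motion that is lost shows in the entropy term, +11.1 kcal/mol by itself. In the 66 steps counted for this class the median correction is +10.5 kcal/mol, four in five from +9.5 kcal/mol to +11.4 kcal/mol; this step's correction lies inside that range. An estimate for a further step of the class: its electronic barrier and 10.5 kcal/mol on top, give or take 1.0 kcal/mol; at least four counted steps in five bear that out. Tried on this step: 59.7 kcal/mol and 10.5 kcal/mol add up to 70.2 kcal/mol; the calculation gives 69.5 kcal/mol: 0.7 kcal/mol off, inside the margin. With the geometries unchanged, a better level, ωB97M-V/def2-TZVP, gives this step an electronic barrier of 69.3 kcal/mol.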